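What sits on the reacting atoms in `C/[C:7](C(N)=O)=[N:5]/[CH:6]=O>>C[CH:7](C(N)=O)[N:5]=[C:6]=O`? C7 carries a methyl group and a carboxamide group, and a double bond joins it to N5. N5 carries only its two carbons, C7 and C6. C6 is the carbon of a formyl group: it holds a doubly bonded oxygen and the hydrogen H6, and a single bond joins it to N5. The reactant is an imine whose nitrogen bears that formyl group, and it has no formal charges.

What kind of step is this? One molecule gives one molecule, with the same atoms on both sides. What is called its class here: steps of two public data sets, computed anew, whose bonds form, break and change in order between the same elements and in the same pattern as this one's.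

Which bonds change? H6 is the one atom that changes its partner: it leaves C6 and ends on C7, with N5 between those two carbons. C6-H6 breaks and C7-H6 forms. C6-N5 rises to a double bond, and C7-N5 drops to a single bond. At the saddle point the reacting atoms C7, N5, C6 and H6 form a ring of four atoms.

What is new in the product? C7 now bears the former H6, and its four neighbours are all different: the former H6, the methyl group, the carboxamide group and N5. N5 and C6 now make up an isocyanate group, in which C6 bears no hydrogen and holds only the doubly bonded N5 and its doubly bonded oxygen.

What stays as it was? The methyl group and the carboxamide group remain on C7, and none of their own bonds changes. Both molecules are open chains as drawn.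

Counted from the minimum at the reactant end of the path: electronic energies, gas phase, geometries from B3LYP-D3(BJ)/def2-SVP throughout. This step's barrier is 64.7 kcal/mol at B3LYP/def2-SVP and 64.7 kcal/mol at B3LYP-D3(BJ)/def2-SVP: it moves by 0.0 kcal/mol. Eight of ten of the 44 steps of its class computed alike show a move between -0.9 kcal/mol and 0.0 kcal/mol, with a median of -0.2 kcal/mol: this step lies at the upper edge of that span. Between B3LYP/def2-SVP and B3LYP-D3(BJ)/def2-SVP the class's median move is small, -0.2 kcal/mol: on a next step of this class computed alike it is the allowance that counts: 0.7 kcal/mol around the barrier at B3LYP/def2-SVP with the median added, as in eight of ten or more of these steps. For this step the sum is 64.5 kcal/mol and the barrier at B3LYP-D3(BJ)/def2-SVP 64.7 kcal/mol: 0.2 kcal/mol apart, within the allowance; with nothing added the two barriers lie 0.0 kcal/mol apart; this step is one of the 44 steps counted.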